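`C[C:5](=[CH2:1])[CH-:4][N+:9](Cc1ccccc1)=[CH2:6]>>C[C:5]1=[CH:4][N:9](Cc2ccccc2)[CH2:6][CH2:1]1`

`COc1ccc([N+:9]([CH-:4][C:5](C)=[CH2:1])=[CH2:6])cc1>>COc1ccc([N:9]2[CH:4]=[C:5](C)[CH2:1][CH2:6]2)cc1`

Read from left to right, both reactions drawn here are of one class: each is a 1,5-electrocyclisation of a C-vinyl azomethine ylide.

The single change between the two structures is the group on N9: a benzyl group in the benzyl member, a 4-methoxyphenyl group in the 4-methoxyphenyl member. In the benzyl member a methylene links the phenyl ring to N9; in the 4-methoxyphenyl member the ring is bonded to N9 directly and carries its methoxy group opposite that bond. The rest of each reactant is the same azomethine ylide. N9 bears the formal positive charge and is double-bonded to the methylene carbon C6. Its other neighbour, C4, bears the formal negative charge and one hydrogen, and is bonded to C5, which carries a methyl group and a double bond to the terminal methylene carbon C1. In both reactions C6-C1 forms and closes the chain into a ring; it is the one new bond drawn, and none is drawn as breaking. C4-C5 rises to a double bond, C5-C1 drops to a single bond, and N9-C6 drops to a single bond. The changed group is attached to an end of N9-C6, next to C6, where the new bond is made. Each product is a neutral five-membered ring holding one nitrogen and one carbon-carbon double bond, with the methyl group on that double bond and the changed group on the nitrogen.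

Every barrier below is an electronic energy at B3LYP-D3(BJ)/def2-SVP; one set of geometries, from the gas phase, serves both media; gaps of 1.0 kcal/mol or less are left uncalled; the two barriers have the same kind of zero: the reactant at its lowest located minimum. In the gas phase, the benzyl member has a barrier of 9.9 kcal/mol and the 4-methoxyphenyl member one of 8.4 kcal/mol; between the two lies a gap of 1.5 kcal/mol, the 4-methoxyphenyl member being the lower. The barriers in a conductor-like polarizable continuum model of toluene are 10.3 kcal/mol for the benzyl member and 8.5 kcal/mol for the 4-methoxyphenyl member; the 4-methoxyphenyl member's is the lower by 1.8 kcal/mol. Between the gas phase and the conductor-like model of toluene the two barriers move by +0.4 kcal/mol (the benzyl member) and +0.1 kcal/mol (the 4-methoxyphenyl member); with its sign, as the 4-methoxyphenyl member's barrier less the benzyl member's, the gap reads -1.5 kcal/mol and then -1.8 kcal/mol: a move of 0.3 kcal/mol. For the 123 pairs counted in this class, which 79 reactions make up, the median size of a barrier's move is 0.1 kcal/mol, that of a gap's move 0.1 kcal/mol; 0.5 kcal/mol or less is the move of eight gaps in ten; the order that is called in the gas phase, in 61 pairs, stands in the conductor-like model of toluene in 52, is turned round in none and is too close to call in 9; this pair is one of those counted. With a further pair of the class in view, the estimate of the gap in the conductor-like model of toluene is the gap in the gas phase, to within 0.5 kcal/mol in eight cases of ten; the barriers themselves move no further in this class: 0.1 kcal/mol in the median against 0.1 kcal/mol; none of these numbers says how accurate the continuum model is. For this pair the gap's move is 0.3 kcal/mol: within the 0.5 kcal/mol that covers eight cases of ten; the pair's order holds: the 4-methoxyphenyl member has the lower barrier in the gas phase and in the conductor-like model of toluene.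

How often such an estimate holds was counted on some computed cases of the class; for further cases it may hold less often.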